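A: Start from `C=[CH:7][CH:1](C)[C:3](C)=O`. C1 is a methine carbon with three carbon neighbours: a methyl group, the acetyl carbon C3, and the vinyl carbon C7. C7 holds H7 and is doubly bonded to a terminal methylene. C3 carries its own methyl and the carbonyl oxygen.

B: And the products?

A: `C=[C:7]=[CH:1]C` and `C[CH:3]=O`. The acetyl unit leaves C1 and takes H7 along. In the same step C1-C3 breaks, C7-H7 breaks and C3-H7 forms. C1-C7 rises to a double bond, and C7 then holds two cumulated double bonds.

B: H7 sits on C7, C7 is joined to C1, and C1 to C3. What do the reacting atoms look like at the saddle point?

A: There C1, C3, H7 and C7 form a ring of four atoms. The saddle point and the minima on both sides of it were optimised at B3LYP-D3(BJ)/def2-SVP. Each other level is a single point on those structures.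

B: Then two things are open. How high is the barrier for this step? By how much does that number differ when the level is changed?

A: One convention before any energy: unless something else is named, an energy here is an electronic energy at B3LYP-D3(BJ)/def2-SVP in the gas phase, and a barrier is counted from the minimum at the reactant end of the path.

B: Take the shifts, beginning with the level whose name differs by the dispersion term alone.

A: For that one, going from B3LYP-D3(BJ)/def2-SVP to B3LYP/def2-SVP//B3LYP-D3(BJ)/def2-SVP, in electronic energy in the gas phase, moves the barrier, counted from the minimum at the reactant end of the path, by 0.2 kcal/mol, which counts as about the same.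

B: And the level with another functional and another basis set in its name?

A: Here, going from B3LYP-D3(BJ)/def2-SVP to M06-2X/def2-TZVP//B3LYP-D3(BJ)/def2-SVP, in electronic energy in the gas phase, raises the barrier, counted from the minimum at the reactant end of the path, by 2.0 kcal/mol.

B: Now the barriers themselves, in that order of levels.

A: The optimisation level yields a barrier of 90.8 kcal/mol in electronic energy above the minimum at the reactant end of the path at B3LYP-D3(BJ)/def2-SVP in the gas phase.

B: The next one?

A: The single points come to a barrier of 90.6 kcal/mol in electronic energy above the minimum at the reactant end of the path at B3LYP/def2-SVP//B3LYP-D3(BJ)/def2-SVP in the gas phase.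

B: And the third level?

A: There the calculation finds a barrier of 92.8 kcal/mol in electronic energy above the minimum at the reactant end of the path at M06-2X/def2-TZVP//B3LYP-D3(BJ)/def2-SVP in the gas phase.

B: One molecule becomes two fragments. What lies between the two ends of the path?

A: At the geometry's own level the result is a 33.4 kcal/mol reaction energy in electronic energy between the minima at the two ends of the path at B3LYP-D3(BJ)/def2-SVP in the gas phase.

B: Same order again.

A: The second level has a 31.9 kcal/mol reaction energy in electronic energy between the minima at the two ends of the path at B3LYP/def2-SVP//B3LYP-D3(BJ)/def2-SVP in the gas phase.

B: And the third?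

A: For it the computed value is a 33.1 kcal/mol reaction energy in electronic energy between the minima at the two ends of the path at M06-2X/def2-TZVP//B3LYP-D3(BJ)/def2-SVP in the gas phase.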